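Which bonds does the step `c1coc([C:5]([CH:1]=[CH2:4])=[O:9])c1.C[C:6]1=[CH:8]C1>>C[C@:6]12C[C@H:8]1[O:9][C:5](c1ccco1)=[CH:1][CH2:4]2` make, and how does this step stand in its class?

On the left, `[CH2:4]=[CH:1][C:5](=[O:9])c1ccco1` is a ketone: its carbonyl carbon C5, double-bonded to O9, carries a furan ring and a vinyl group. In that vinyl group C1 is the inner carbon, with one hydrogen, and C4 is the methylene end. The other molecule, `C[C:6]1=[CH:8]C1`, is a cyclopropene: C6 and C8 share the double bond of the ring, C6 carries a methyl group, C8 carries one hydrogen, and the third ring atom, a methylene, is bonded to both.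

As drawn, from left to right, this step is a hetero-Diels-Alder reaction of a heterodiene with an alkene.

Two bonds are new on the product side: C4-C6 and O9-C8. No bond between labelled atoms is gone. C6-C8, C5-O9 and C4-C1 each drop to a single bond, and C1-C5 rises to a double bond. The product `C[C@@:6]12[CH2:4][CH:1]=[C:5](c3ccco3)[O:9][C@@H:8]1C2` holds a ring of six atoms, C4, C1, C5, O9, C8 and C6, and this ring shares C6-C8 with the three-membered ring. In the product C6 bears four carbons: the methyl carbon, the ring methylene, C8 and C4. C8 bears O9, and C5 bears O9 and the furan ring.

The geometries come from B3LYP-D3(BJ)/def2-SVP and stay the same at both levels; the energies are electronic, in the gas phase; by reaction energy is meant the difference between the separate, relaxed molecules of the two sides. At B3LYP/def2-SVP this step's reaction energy is -45.1 kcal/mol; at B3LYP-D3(BJ)/def2-SVP it is -52.1 kcal/mol; that is a shift of -7.0 kcal/mol. In this class, with 174 steps counted, shifts run from -8.8 kcal/mol to -5.6 kcal/mol in eight cases of ten, with a median of -6.8 kcal/mol; this step, not one of those counted, lies inside that span. With a further step of this class in hand, the estimate of the reaction energy at B3LYP-D3(BJ)/def2-SVP is the value at B3LYP/def2-SVP less 6.8 kcal/mol, give or take 2.0 kcal/mol (how far the span above reaches from its median); what the margin covers is the shift's spread among the counted steps, not the error of either level. This step by the rule: -45.1 kcal/mol less 6.8 kcal/mol comes to -51.9 kcal/mol, against -52.1 kcal/mol at B3LYP-D3(BJ)/def2-SVP; 0.2 kcal/mol apart, inside the margin.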